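`O=C[C@@H]1[NH:5][CH2:8]1>>O=C[C@@H]1[NH2+:5][CH-:8]1` Which atom of the three-membered ring, a carbon or the nitrogen, changes its charge toward the negative side by the greatest amount on the way to the transition state? The reactant `O=C[C@@H]1[NH:5][CH2:8]1` is an aziridine: a ring of two carbons and one nitrogen, with an aldehyde group on the stereocentre. The product `O=C[C@@H]1[NH2+:5][CH-:8]1` keeps the ring and the aldehyde group, and it is drawn with a carbanion next to an ammonium nitrogen. One hydrogen changes places: C8-H8 breaks and N5-H8 forms.

In e, and in the order reactant end of the path, transition state, product end, the named atoms bear these IAO charges, at B3LYP-D3(BJ)/def2-SVP: C8 -0.14, -0.34, -0.42; H8 0.15, 0.28, 0.29; N5 -0.39, -0.38, -0.23. C8 is the ring carbon that bears no aldehyde group, a methylene in the reactant and the formally negative carbon in the product; among the named atoms C8 has become more negative by 0.20 e on the way to the transition state, more than any other. H8 is the hydrogen that leaves this methylene carbon for the neighbouring ring nitrogen, and on the way to the transition state H8 has become more positive by 0.13 e: the largest such shift among the named atoms.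

Again reactant end, transition state, product end of the path: the Wiberg orders (IAO basis, at B3LYP-D3(BJ)/def2-SVP) of the bonds that change: N5-H8 0.01, 0.52, 0.89; C8-H8 0.94, 0.38, 0.01. A synchronicity of 1 would mean that the bonds that form or break (N5-H8 and C8-H8) have all gone through the same share of their change in bond order at the transition state; it is 0.98.

The hydrogen passes between two ring atoms that are themselves bonded to each other, the methylene carbon and the nitrogen. For this transfer within the aziridine ring the calculation gives a barrier of 68.5 kcal/mol in electronic energy above the minimum at the reactant end of the path at ωB97M-V/def2-TZVP//B3LYP-D3(BJ)/def2-SVP in the gas phase.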